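Which bonds have to be made and broken in `C[C:4]#[N+:3][CH-:10]/[CH:5]=[C:9](/Cc1ccccc1)[CH3:6]>>C/[CH:4]=[N:3]/[CH:10]=[CH:5]\[C:9](Cc1ccccc1)=[CH2:6]`? As drawn, from left to right, this step is a [1,6] shift of hydrogen from a methyl group, cis to the dipole on the far carbon of the vinyl group, to the nitrile carbon of a C-vinyl nitrile ylide, giving a 2-azatriene. H6-C4 forms and H6-C6 breaks. Where does H6 start? It sits on C6, the methyl group at C9, and C9 also carries a benzyl group and is double-bonded to C5. Follow the chain from there: C5 is joined to C10, which bears one hydrogen and the formal negative charge; C10 is joined to N3, which bears the formal positive charge; and N3 is triply bonded to C4, which carries a methyl group. What does the drawing of the product add? C4 bears the former H6 along with its methyl group and is double-bonded to N3, with both formal charges gone. C6-C9 rises to a double bond, and C6 is a methylene end. C5-C10 rises to a double bond, and C9-C5 drops to a single bond. On geometries from B3LYP-D3(BJ)/def2-SVP throughout: electronic energies in the gas phase, with barriers from the reactant at its lowest located minimum. The barrier of this step: 12.1 kcal/mol at B3LYP-D3(BJ)/def2-SVP; 13.6 kcal/mol at B3LYP-D3(BJ)/def2-TZVP; the move, +1.5 kcal/mol. In its class 166 steps are computed alike, median move +1.4 kcal/mol; between +1.1 kcal/mol and +1.7 kcal/mol fall eight of ten moves: this step lies inside that span. For a next step computed alike, put the B3LYP-D3(BJ)/def2-TZVP barrier at the B3LYP-D3(BJ)/def2-SVP barrier plus the class's median, allowance 0.3 kcal/mol: for eight of ten or more of the counted steps the allowance was enough. Left as they are, this step's two barriers are 1.5 kcal/mol apart; the sum comes to 13.5 kcal/mol with the median, 0.1 kcal/mol away: within the allowance. This step is itself among the 166 steps counted.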